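Notes to self on the azide step. The forecaster could see the structures, the bonds that change, the level, the medium and what was being asked. It could not see any number of the calculation: no barrier, no length, no bond order. Everything it reasoned came from the drawing alone, and the drawing is where I start as well.

The step as drawn is `COC[N:5]=[N+:8]=[N-:1].C[C:4](C)=[CH:7]CC#N>>COC[N:5]1[N:8]=[N:1][C@H:7](CC#N)[C:4]1(C)C`.

As drawn, from left to right, this step is a 1,3-dipolar cycloaddition of an azide to an alkene.

Partner A is `COC[N:5]=[N+:8]=[N-:1]`, which bears N1, N5 and N8, and partner B is `C[C:4](C)=[CH:7]CC#N`, which bears C4 and C7.

Reading the drawing: the azide chain runs N5, N8, N1, with the methoxymethyl group on N5. C4 and C7 share the double bond of the alkene. C4 carries two methyl groups, and C7 carries one hydrogen and the cyanomethyl group. Two new bonds form, N5-C4 and N1-C7, and they close a five-membered ring of N5, N8, N1, C7 and C4. In the drawn product C4-C7 drops to a single bond, and N5-N8 drops to a single bond too. N5 then carries C4, N8 and the methoxymethyl group, and C4 carries N5, C7 and its two methyl groups.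

The forecaster reasoned that the two methyl groups and the cyanomethyl group would leave the alkene of partner B electron-rich. It thought the methoxymethyl group of partner A would do little electronically. It concluded that the occupied pi orbital of the alkene should interact with the empty pi orbital of the azide. It reasoned that the larger lobe of that occupied orbital should sit on C7, and that N1-C7 should be the shorter of the new bonds. It argued that C4 would have to take on N5 beside its two methyl groups, and that N5-C4 should stay long at the transition state. It expected the trisubstituted alkene to raise the barrier, and it thought the cyano group would offer little help. The forecaster pictured both new bonds partly formed, and it guessed a central transition state.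

Now the calculation, beginning with the geometry. The yardstick is N5-C4 measuring 1.48 Å at the product end of the path, and next to it stands N5-C4 measuring 2.22 Å at the transition state. The forecast of 2.45 Å for N5-C4 proved 0.23 Å too long.

The yardstick for the other new bond is N1-C7 measuring 1.49 Å at the product end of the path, and beside it stands N1-C7 measuring 2.16 Å at the transition state. The forecast of 2.10 Å for N1-C7 proved 0.06 Å too short, which counts as a hit.

Next, the bond orders. By bond order is meant the Wiberg bond order in the IAO basis, by charge the IAO charge, at B3LYP-D3(BJ)/def2-SVP. The saddle point shows N5-C4 with a bond order of 0.27 at the transition state and N1-C7 with a bond order of 0.35. The links already present among these atoms stand at N5-N8 with a bond order of 1.43, C4-C7 with a bond order of 1.50 and N8-N1 with a bond order of 2.07. As progress, N5-C4 has made 29% of its change in bond order, and N1-C7 has made 35% of its change in bond order. On average the two forming bonds stand at 32% of their change in bond order. The pair of forming bonds has a synchronicity of 0.90 at the transition state. The blind forecast that the transition state would be central does not hold: the transition state is early.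

Now the frontier orbitals of the two partners. Partner A brings the HOMO of partner A at -7.4 eV at B3LYP-D3(BJ)/def2-SVP and the LUMO of partner A at -0.9 eV at B3LYP-D3(BJ)/def2-SVP. Partner B brings the HOMO of partner B at -7.1 eV at B3LYP-D3(BJ)/def2-SVP and the LUMO of partner B at -0.1 eV at B3LYP-D3(BJ)/def2-SVP. Set across the two molecules, the gap from the HOMO of partner A to the LUMO of partner B at B3LYP-D3(BJ)/def2-SVP, 7.3 eV, is larger than the gap from the HOMO of partner B to the LUMO of partner A at B3LYP-D3(BJ)/def2-SVP, 6.2 eV.

Next, the charge on each partner. Partner B has given up 0.09 e of charge at the transition state, and partner A has taken up 0.09 e of charge at the transition state. Atom by atom, I note the two ends of the N5-C4 contact. For the nitrogen, N5 with a charge of -0.31 e at the reactant end of the path stands beside N5 with a charge of -0.25 e at the transition state. For the carbon, C4 with a charge of 0.05 e at the reactant end of the path stands beside C4 with a charge of 0.09 e at the transition state.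

What remains is the energy. Energies are given in electronic energy at ωB97M-V/def2-TZVP//B3LYP-D3(BJ)/def2-SVP in the gas phase and a barrier is counted from the complex of the two partners, unless something else is named. First comes the price of deforming each partner. The electronic distortion energy of partner A at B3LYP-D3(BJ)/def2-SVP in the gas phase, 22.8 kcal/mol, is larger than that of partner B, 7.6 kcal/mol. Against that stands an electronic interaction energy of -18.3 kcal/mol between the two distorted partners at the transition state at B3LYP-D3(BJ)/def2-SVP in the gas phase.

The whole step comes with a -29.6 kcal/mol reaction energy between the minima at the two ends of the path, in electronic energy at ωB97M-V/def2-TZVP//B3LYP-D3(BJ)/def2-SVP in the gas phase.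

The calculation also has a 12.0 kcal/mol barrier above the separated molecules, in electronic energy at B3LYP-D3(BJ)/def2-SVP in the gas phase.

The number for this step is a 23.4 kcal/mol barrier above the complex of the two partners, in electronic energy at ωB97M-V/def2-TZVP//B3LYP-D3(BJ)/def2-SVP in the gas phase.

The blind forecast of 25.0 kcal/mol for the barrier in electronic energy above the complex of the two partners at ωB97M-V/def2-TZVP//B3LYP-D3(BJ)/def2-SVP in the gas phase proved 1.6 kcal/mol too high, which counts as a hit.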